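`COC(=O)[C:2]1=[CH:8][C@@H:9]2[C@@H](OC)C[C@H:1]1[O:3][C:5]2=O`

On the drawing, C2 carries the ester group and is double-bonded to C8. C9 stands next to C8 and holds the lactone carbonyl carbon C5. O3 links C5 to C1, and C1 is bonded to C2. The methoxy group sits on the ring carbon next to C9. The step as drawn is `COC(=O)[C:2]1=[CH:8][C@@H:9]2[C@@H](OC)C[C@H:1]1[O:3][C:5]2=O>>COC(=O)[C:2]1=[CH:1]C[C@H](OC)[CH:9]=[CH:8]1.O=[C:5]=[O:3]`. The step drawn here, read from left to right, is a retro-Diels-Alder loss of carbon dioxide from the bicyclic adduct of a 2-pyrone and an alkene.

Two bonds break, C9-C5 and C1-O3, and C5 leaves with O3 as carbon dioxide. In the ring that stays behind, C2-C1 and C9-C8 rise to double bonds, and C8-C2 drops to a single bond; in the departing carbon dioxide, O3-C5 rises to a double bond.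

From the structures one would expect this loss to pass through a single transition state in one stage. The forecaster reasoned that the bridge could not hold as a zwitterion or diradical. It reasoned that C9-C5 would loosen first, because negative charge at C9 could spread through C8 and C2 into the ester carbonyl. The forecaster argued that the lone pairs of O3 would support the positive partner at C5. A break at C1-O3 first would leave a cation at C1 conjugated only to an alkene with an ester on it, which the forecaster judged a poor arrangement. C1-O3 should lag and break as the ring flattened. The forecaster thought the barrier would be set by trading a carbon-carbon and a carbon-oxygen sigma bond for pi bonds, and that ester conjugation would lower it somewhat. With a moderately exothermic reaction in view, the transition state should lie near the middle of the path.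

What follows is electronic energy at B3LYP-D3(BJ)/def2-SVP in the gas phase wherever nothing else is named, with each barrier counted from the minimum at the reactant end of the path. By bond order is meant the Wiberg bond order in the IAO basis, by charge the IAO charge.

How high is the climb? The calculation gives a barrier in electronic energy above the minimum at the reactant end of the path at ωB97M-V/def2-TZVP//B3LYP-D3(BJ)/def2-SVP in the gas phase that comes to 38.1 kcal/mol. The path itself shows a barrier in electronic energy above the minimum at the reactant end of the path at B3LYP-D3(BJ)/def2-SVP in the gas phase that comes to 31.5 kcal/mol. The blind forecast of 30.0 kcal/mol for the barrier in electronic energy above the minimum at the reactant end of the path at B3LYP-D3(BJ)/def2-SVP in the gas phase lies 1.5 kcal/mol under the calculated value and counts as a hit.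

Where does the transition state lie? The transition state lies at 51% of the stretch of the path in which the bonds change. The blind forecast that the transition state would be central holds: judged by how far the bond changes have come at the transition state, 55% on average (under 40% early, over 60% late), the transition state is central; the per cent of the stretch says where it lies on the way, which is another measure.

Look at C9-C5 and C1-O3 at the top of the climb. At 51% of the stretch of the path in which the bonds change the electronic energy at B3LYP-D3(BJ)/def2-SVP in the gas phase is 31.5 kcal/mol above the minimum at the reactant end of the path, with C9-C5 at 1.83 Å (bond order 0.54), C1-O3 at 2.14 Å (0.29). At the transition state, C9-C5 is less advanced than C1-O3.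

Do C9-C5 and C1-O3 change together or one after the other? The blind forecast that C9-C5 would change before C1-O3 along the path does not hold: along the path C9-C5 lags behind C1-O3. C1-O3 is half changed at 40% of the stretch of the path in which the bonds change, and C9-C5 is half changed at 56% of that stretch.

Now the shape of the path. The blind forecast that the path would run in one stage holds: along the path the bonds change in one stage.

The atoms to watch next are C5 and O3, on their way out of the ring. At 97% of the stretch of the path in which the bonds change the electronic energy at B3LYP-D3(BJ)/def2-SVP in the gas phase is 11.5 kcal/mol above the minimum at the reactant end of the path, with C9-C5 at 2.38 Å (bond order 0.08), C1-O3 at 2.44 Å (0.03). At 97% of that stretch the path is not yet at its end: the energy there lies 19.3 kcal/mol above the minimum at the product end of the path. The step comes with a reaction energy in electronic energy between the minima at the two ends of the path at B3LYP-D3(BJ)/def2-SVP in the gas phase that comes to -7.8 kcal/mol.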